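Let us read the changing bonds off the drawing: `[H]/N=[C:7]([CH:6]=O)/[C:8](C)=[N:4]\O>>C[C:8]([N:4](O)[CH:6]=O)=[C:7]=N`. On the left we have a chain with a formyl group and an imine at one carbon, and a methyl group and an oxime at the neighbouring carbon. C6-N4 forms and C7-C6 breaks, and the reacting atoms form a ring of four atoms at the transition state.

The IAO charges on the labelled atoms, at B3LYP-D3(BJ)/def2-SVP, in e, each at the reactant end of the path, at the transition state and at the product end: C6 0.24, 0.24, 0.29; C7 0.11, 0.10, 0.17; C8 0.13, 0.12, -0.03; N4 -0.10, -0.21, 0.00.

N4 is the oxime nitrogen, which carries the hydroxyl group and is drawn with a double bond to the methyl-bearing carbon. In the calculation, N4 is more negative at the transition state than at either end of the path: by 0.11 e than at the reactant end, by 0.21 e than at the product end.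

Bond by bond, the Wiberg order (IAO basis, at B3LYP-D3(BJ)/def2-SVP) at the reactant end of the path, the transition state, the product end: C6-N4 0.01, 0.33, 1.17; C7-C6 0.97, 0.27, 0.03; C8-C7 0.97, 1.23, 1.69; C8-N4 1.82, 1.19, 1.00.

C6 is the formyl carbon, drawn on the imine carbon C7 on the left and on the hydroxyl-bearing nitrogen on the right. At the formyl carbon, of the bonds that form or break, C7-C6, which breaks, has come furthest at the transition state, 74% of its change in bond order, and C6-N4, which forms, least, 28%.

A synchronicity of 1 would mean that the bonds that form or break (C6-N4 and C7-C6) have all gone through the same share of their change in bond order at the transition state; it is 0.55, and the bonds that only change their order are not counted in it.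

C6-N4 makes up 64% of the stretching of the two forming and breaking bonds in the transition state's imaginary mode (514i cm-1): the largest share.

We go back to N4, where the bond to the formyl carbon and the bond to the methyl-bearing carbon C8 both end.

Reactant end of the path, transition state, product end: in that order, the sum of the Wiberg orders of the changing bonds that end at one atom: N4 (C6-N4 and C8-N4): 1.83, 1.52, 2.17, the transition state's the lowest of the three.

Where a labelled atom with two or more changing bonds is more negative at the transition state than at either end of the path, the sum of these bonds' orders is lowest at the transition state, by 0.10 or more against both ends, in 95 of every 100 such atoms in the steps computed for this set as this one was, neither lowest nor highest by that much in 5, and highest in 0; N4 belongs to the 95 with the lowest sum at the transition state.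

For the formyl group's passage from carbon to nitrogen, we find a barrier in electronic energy above the minimum at the reactant end of the path at ωB97M-V/def2-TZVP//B3LYP-D3(BJ)/def2-SVP in the gas phase that comes to 69.1 kcal/mol.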